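Look at the molecule with me before any number appears. The reactant is `C[C@H:5]([O:9][CH:7]=[CH2:3])[CH:8]=[CH2:1]`. C5 carries a methyl group, the ether oxygen O9 and the vinyl group that begins at C8 and ends at the methylene C1. On the other side of O9 sits a second vinyl group, C7 and its methylene end C3. You can count the chain C1, C8, C5, O9, C7, C3: six atoms, with a methylene group at each end.

Now read the product, `C/[CH:5]=[CH:8]\[CH2:1][CH2:3][CH:7]=[O:9]`. Which bonds must change? C3-C1 forms, and O9-C5 breaks. C7-O9 rises to a double bond, so an aldehyde appears at C7. C5-C8 rises to a double bond as well, while C3-C7 drops to a single bond and C8-C1 drops to a single bond. At the saddle point the reacting atoms form a ring of six atoms, in the boat shape.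

How high is the barrier, and does the answer depend on how you quote it? You need a convention before you can say anything: energies are given in electronic energy at ωB97M-V/def2-TZVP//B3LYP-D3(BJ)/def2-SVP in the gas phase, unless something else is named, and a barrier is counted from the reactant at its lowest located minimum. With that fixed, the calculation gives a 37.3 kcal/mol barrier in electronic energy above the reactant at its lowest located minimum at ωB97M-V/def2-TZVP//B3LYP-D3(BJ)/def2-SVP in the gas phase.

What happens when you walk through the kinds of energy? According to the calculation, going from electronic energy to electronic energy with zero-point energy lowers the barrier by 1.4 kcal/mol. One step on, going from electronic energy to enthalpy lowers the barrier by 1.7 kcal/mol. The free energy of activation is the difference in free energy between the transition state and the chosen starting point, with the thermal and entropic terms included. For this step the calculation gives a 36.5 kcal/mol barrier in free energy (harmonic, 1 atm) above the reactant at its lowest located minimum at ωB97M-V/def2-TZVP//B3LYP-D3(BJ)/def2-SVP in the gas phase. And if you treat the low modes differently? Then going from electronic energy to free energy (low modes after Grimme, 1 atm) moves the barrier by 0.9 kcal/mol, which counts as about the same.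

Where did you start the count? Up to now, at the zero named in the convention. The path that leads back from the saddle point ends in a minimum of its own. For this step the calculation also gives a 34.1 kcal/mol barrier in electronic energy above the minimum at the reactant end of the path at ωB97M-V/def2-TZVP//B3LYP-D3(BJ)/def2-SVP in the gas phase.

One choice remains, the standard state. Here the calculation gives a 36.4 kcal/mol barrier in free energy (low modes after Grimme, 1 M) above the reactant at its lowest located minimum at ωB97M-V/def2-TZVP//B3LYP-D3(BJ)/def2-SVP in the gas phase.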